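`C[C@@:6]1([CH:9]=O)[CH:1]=[CH:3][CH:8]=[C:5]1[N+](=O)[O-]>>C[C:6]1=[C:5]([N+](=O)[O-])[CH:8]=[CH:3][C@H:1]1[CH:9]=O`

`C[C@@:6]1([CH:9]=O)[CH:1]=[CH:3][CH:8]=[C:5]1Cl>>C[C:6]1=[C:5](Cl)[CH:8]=[CH:3][C@H:1]1[CH:9]=O`

The two reactions shown share their class: either one, taken from left to right as drawn, is a [1,5]-sigmatropic shift of an acyl group around a cyclopentadiene ring.

The nitro member and the chloro member both begin and end with a five-membered carbon ring that carries a methyl group, an aldehyde group and one other group, with two double bonds in the ring on each side. On the left-hand side of each reaction, the ring carbon C6 holds both the methyl group and the aldehyde carbon C9, and the ring double bonds are C1-C3 and C8-C5. On the right-hand side, C9 is attached to the ring at C1, and C6 has become a double-bonded ring carbon. The new bond is C9-C1, and C9-C6 is lost. In the ring, C6-C5 rises to a double bond and C3-C8 rises to a double bond, while C1-C3 drops to a single bond and C8-C5 drops to a single bond. The one group that changes from member to member stands on C5 on both sides: a nitro group in the nitro member, a chlorine atom in the chloro member. C5 is itself an atom whose ring bonds change. It is also next to C6, the atom that gives up C9, and two bonds away from C1, where the new bond forms.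

The four numbers rest on the structures optimised in the gas phase; a reaction energy is, for both members, the difference between the reactant and the product, each at its lowest located minimum, left-hand side subtracted from right-hand side; the reaction energies compared are electronic ones, from the single level B3LYP-D3(BJ)/def2-SVP; a difference of 1.0 kcal/mol or less is too close to call; above that, the lower reaction energy is the more negative or less positive one.

The nitro member's reaction energy in the gas phase amounts to -0.3 kcal/mol, the chloro member's to -1.4 kcal/mol; the chloro member's reaction energy is the lower of the two, by 1.1 kcal/mol.

The reaction energies in a conductor-like polarizable continuum model of toluene are -0.1 kcal/mol (the nitro member) and -1.6 kcal/mol (the chloro member): a difference of 1.5 kcal/mol, and the chloro member lies lower.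

Run the chloro member's reaction forwards and the nitro member's backwards, on paper: the energy of that exchange is the chloro member's reaction energy less the nitro member's.

As the medium changes, the nitro member's reaction energy shifts by +0.2 kcal/mol, the chloro member's by -0.2 kcal/mol; that takes the difference from -1.1 kcal/mol to -1.5 kcal/mol: a change of 0.4 kcal/mol.

In this class, where 126 pairs of 121 reactions are counted, a reaction energy shifts by 0.2 kcal/mol in the median, a difference by 0.1 kcal/mol (sizes only); eight in ten differences change by 0.3 kcal/mol at most; a lower member is named in the gas phase in 60 pairs; in the conductor-like model of toluene that member stays lower in 56, gives way in none, and the call is too close in 4; this pair is part of that count.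

On a further pair from this class, the difference in the gas phase is kept as the estimate in the conductor-like model of toluene, with 0.3 kcal/mol either way covering eight cases out of ten; in 56 of the 60 ranked pairs the lower member stays the same; one reaction energy alone shifts by 0.2 kcal/mol in the median, at least double the 0.1 kcal/mol of a difference; the 0.3 kcal/mol reflects how the differences scatter, not how accurate the continuum model is.

In this pair the difference changes by 0.4 kcal/mol, outside the rule's 0.3 kcal/mol; in the gas phase as in the conductor-like model of toluene, the lower reaction energy belongs to the chloro member.

How often such an estimate holds was counted on some computed cases of the class; for further cases it may hold less often.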